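What did the forecaster have to work with, and what was missing? It had the drawn structures, the list of bonds that change, and the method to be used; it had no number of any kind. The open chain `C/[N:9]=[N:3]/[N:7]=[CH2:6]` runs from the methylene carbon C6 through N7 and N3 to N9, and N9 carries a methyl group. In the ring `C[N:9]1[N:3]=[N:7][CH2:6]1` the two chain ends are joined. C6-N9 forms, and the drawn molecule is then a ring of four atoms with its one double bond between N3 and N7.

How was a barrier to be judged from that alone? The forecaster reasoned that closing so small a ring would be costly, and that a stiff double bond inside it should add to the cost. It reasoned that the chain would give up its conjugation and would have to twist for its ends to overlap. The forecaster thought that an attack of the N9 lone pair on C6 might help somewhat. The forecaster concluded that the barrier should be high. It expected the ring to lie well above the chain in energy, and it inferred that the transition state should be late. The forecaster judged that the forming bond would by then be fairly short.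

What has to be known before anything else? The geometry of the saddle point, where the reacting atoms form a ring of four atoms. The optimised structure has a C6-N9 distance of 1.96 Å at the transition state, and the ring at the end of the path has a C6-N9 distance of 1.47 Å at the product end of the path. On that length, the blind forecast of 1.90 Å for C6-N9 at the transition state was 0.06 Å too short, which counts as a hit.

A distance alone does not tell how bonded two atoms are, so a definition is needed: by bond order is meant the Wiberg bond order in the IAO basis, by charge the IAO charge, at B3LYP-D3(BJ)/def2-SVP. For the new bond the calculation finds a C6-N9 bond order of 0.58 at the transition state. The three bonds of the old chain show a C6-N7 bond order of 1.35, an N3-N7 bond order of 1.49 and an N3-N9 bond order of 1.45. As for the sequence of these changes, along the path the bonds change in one stage.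

How high is the climb? A convention comes before any energy: the level is ωB97M-V/def2-TZVP//B3LYP-D3(BJ)/def2-SVP in the gas phase and the energies are given in electronic energy, unless something else is named; a barrier is counted from the minimum at the reactant end of the path. The two ends of the path are separated by a reaction energy of 6.2 kcal/mol in electronic energy between the minima at the two ends of the path at ωB97M-V/def2-TZVP//B3LYP-D3(BJ)/def2-SVP in the gas phase. The saddle point itself stands for a 35.1 kcal/mol barrier in electronic energy above the minimum at the reactant end of the path at ωB97M-V/def2-TZVP//B3LYP-D3(BJ)/def2-SVP in the gas phase. The blind forecast of 41.0 kcal/mol for the barrier in electronic energy above the minimum at the reactant end of the path at ωB97M-V/def2-TZVP//B3LYP-D3(BJ)/def2-SVP in the gas phase was 5.9 kcal/mol too high.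

Where on the way from chain to ring does the saddle point lie? In terms of bond order, C6-N9 has covered 57% of the way to its product bond order at the transition state. The blind forecast that the transition state would be late does not hold: this is a central transition state.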